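`C[Si](C)(C)[N:9]=[N+:3]=[N-:6].CC[C:4]#[CH:1]`

Bonds to make, by label: N9-C4 and N6-C1, with none to break, in `C[Si](C)(C)[N:9]=[N+:3]=[N-:6].CC[C:4]#[CH:1]>>CC[c:4]1[n:9]([Si](C)(C)C)[n:3][n:6][cH:1]1`. As drawn, from left to right, this step is a 1,3-dipolar cycloaddition of an azide to an alkyne. One molecule, `C[Si](C)(C)[N:9]=[N+:3]=[N-:6]`, is trimethylsilyl azide: a chain of three nitrogens, N9, N3 and N6, with N9 carrying the trimethylsilyl group through its silicon. N9-N3 and N3-N6 are drawn as double bonds, N3 with a formal plus charge and N6, the end of the chain, with a formal minus charge. The other molecule, `[CH:1]#[C:4]CC`, is a terminal alkyne: C4 and C1 share the triple bond, C4 carries an ethyl group and C1 carries a hydrogen. As drawn, the silicon-bearing nitrogen N9 joins the ethyl-bearing carbon C4, and the chain end N6 joins the hydrogen-bearing carbon C1. The product, `CC[c:4]1[cH:1][n:6][n:3][n:9]1[Si](C)(C)C`, is a triazole, a five-membered ring of N9, N3, N6, C1 and C4, with the trimethylsilyl group and the ethyl group on neighbouring ring atoms. C4-C1 is a ring bond there, and the drawing carries no formal charges. The barriers told here are electronic energies, all at B3LYP-D3(BJ)/def2-SVP; every barrier is taken from the separated molecules; a solvent model enters by single points alone, on the geometries optimised in the gas phase. This step's barrier is 17.3 kcal/mol in the gas phase and 19.0 kcal/mol in a conductor-like polarizable continuum model of acetonitrile: the change of medium shifts the barrier by +1.7 kcal/mol. In the class as counted, 486 steps, the shifts centre on a median of +2.0 kcal/mol, with eight of ten inside +1.0 kcal/mol to +3.1 kcal/mol; this step is one of the counted; it lies within that span. With a further step of the class in view, to get the barrier in the conductor-like model of acetonitrile, add 2.0 kcal/mol to the one in the gas phase, the margin being 1.1 kcal/mol, the farthest that the span runs from its median; what the margin covers is the shift's spread among the counted steps, not a model's error; the margin of this class is larger than half of its median shift (1.1 kcal/mol against 2.0 kcal/mol): in eight of ten counted steps the barrier shifts the same way, by +1.0 kcal/mol at one end and +3.1 kcal/mol at the other. With this step's own numbers the rule reads 17.3 kcal/mol plus 2.0 kcal/mol, or 19.3 kcal/mol; in the conductor-like model of acetonitrile the calculation finds 19.0 kcal/mol; the gap, 0.3 kcal/mol, lies inside the margin; had nothing been added, 1.7 kcal/mol would lie between the two.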